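Here is my reaction: `O=[C:4]1[C@H:2]2[CH:5]=[CH:11][C@@:6](C(F)(F)F)([O:8]1)[C:7](CO)=[CH:1]2>>O=[C:4]=[O:8].OC[c:7]1[c:6](C(F)(F)F)[cH:11][cH:5][cH:2][cH:1]1`.

Two bonds must break: C2-C4 and C6-O8. No bond between new partners has to be made. That splits one molecule into two. The step drawn here, read from left to right, is a retro-Diels-Alder loss of carbon dioxide from the bicyclic adduct of a 2-pyrone and an alkyne.

I read the reactant atom by atom. C4 is the carbonyl carbon. It carries one double-bonded oxygen and is joined to O8 and to C2. O8 is joined to C4 and to C6. The six-membered carbon ring runs C2, C5, C11, C6, C7, C1. C2 and C6 stand opposite each other in that ring, and the two atoms C4 and O8 span the gap between them. C2 bears one hydrogen. C6 bears the trifluoromethyl group. C7 bears the hydroxymethyl group. The ring has two drawn double bonds, C5-C11 and C1-C7.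

Now the products. C4 leaves with both its oxygens, and I write that fragment as `O=[C:4]=[O:8]`. In it, O8-C4 rises to a double bond. The carbon ring stays whole, and I write it as `OC[c:7]1[cH:1][cH:2][cH:5][cH:11][c:6]1C(F)(F)F`. There the trifluoromethyl group and the hydroxymethyl group stand on neighbouring ring atoms, C6 and C7. C2 keeps its hydrogen. C2-C5, C2-C1, C11-C6 and C6-C7 are drawn single in the reactant, and each gains double-bond character in the new ring.

That settles the structures. I need my terms for the path: the level is B3LYP-D3(BJ)/def2-SVP in the gas phase and the energies are given in electronic energy, unless something else is named; a barrier is counted from the minimum at the reactant end of the path. For the bonds, the bond orders are of Wiberg's kind, in the IAO basis and the charges are IAO charges.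

I start up the path. What lengths do C2-C4 and C6-O8 have on the climb? 24% into the stretch of the path in which the bonds change, the electronic energy at B3LYP-D3(BJ)/def2-SVP in the gas phase stands at 13.6 kcal/mol above the minimum at the reactant end of the path; C2-C4 is 1.66 Å long (bond order 0.77), C6-O8 is 1.81 Å long (0.61).

Where does the transition state lie? The transition state lies at 35% of the stretch of the path in which the bonds change. Judged by how far the bond changes have come, the transition state is early. The path has a single stage.

How high is the barrier? The calculation finds a barrier in electronic energy above the minimum at the reactant end of the path at B3LYP-D3(BJ)/def2-SVP in the gas phase that comes to 15.7 kcal/mol. Beside it stands a barrier in electronic energy above the minimum at the reactant end of the path at ωB97M-V/def2-TZVP//B3LYP-D3(BJ)/def2-SVP in the gas phase that comes to 21.3 kcal/mol.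

Next I return to C2-C4 and C6-O8 on the other side of the saddle point. 97% into the stretch of the path in which the bonds change, the electronic energy at B3LYP-D3(BJ)/def2-SVP in the gas phase stands at 21.0 kcal/mol below the minimum at the reactant end of the path; C2-C4 is 2.39 Å long (bond order 0.08), C6-O8 is 2.30 Å long (0.03). The point at 97% of that stretch is not the path's end: its energy stands 34.1 kcal/mol above the minimum at the product end of the path. The step carries a -55.1 kcal/mol reaction energy in electronic energy between the minima at the two ends of the path at B3LYP-D3(BJ)/def2-SVP in the gas phase.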